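Question: for the rearrangement `CO/[CH:7]=[CH:3]\[O:5][CH2:9]/[CH:6]=[CH:8]/C>>CO[C@H:7]([C@@H:8](C)[CH:6]=[CH2:9])[CH:3]=[O:5]`, follow the path from reactant to product and say where the transition state lies, what the barrier is, and in what order the two sigma bonds change.

Start at the reactant end, with every bond as drawn in `CO/[CH:7]=[CH:3]\[O:5][CH2:9]/[CH:6]=[CH:8]/C`. O5 is the hinge of the molecule. On one side it carries C3, which is doubly bonded to C7, and C7 bears the methoxy group. On the other side it carries the methylene carbon C9, which is joined to C6, and C6 is doubly bonded to C8, the carbon with the methyl group. Counting round from C7 through C3, O5, C9 and C6 to C8 gives six atoms, with C7 and C8 as the open ends of the chain.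

Now the product, `CO[C@H:7]([C@@H:8](C)[CH:6]=[CH2:9])[CH:3]=[O:5]`. C7 and C8 are bonded to each other, and O5 has let go of C9. Read bond by bond: C7-C8 forms and O5-C9 breaks. C3-O5 rises to a double bond, giving the aldehyde group, and C9-C6 rises to a double bond, giving the terminal vinyl group. C7-C3 drops to a single bond, and C6-C8 drops to a single bond. In the calculation the reacting atoms form a ring of six atoms at the transition state, in the boat shape. C7 and C8 both become stereocentres.

Three things are open. Where on the path is the top? What do the two sigma bonds look like there? Do they change together or one after the other?

Two conventions are needed for the walk along the path. On energies, the level is B3LYP-D3(BJ)/def2-SVP in the gas phase and the energies are given in electronic energy, unless something else is named; a barrier is counted from the minimum at the reactant end of the path. On bonding, bond orders are Wiberg bond orders in the IAO basis and charges are IAO charges.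

The place to look is the pair of ring contacts, the carbon-oxygen bond that must go and the carbon-carbon contact that must close. How long is each, and how much bond order does each carry, at the top of the profile? As for the position of the top, the transition state comes at 39% of the stretch of the path in which the bonds change. In the optimised path, 39% into the stretch of the path in which the bonds change, the electronic energy at B3LYP-D3(BJ)/def2-SVP in the gas phase stands at 25.6 kcal/mol above the minimum at the reactant end of the path; C7-C8 is 2.53 Å long (bond order 0.22), O5-C9 is 2.13 Å long (0.30).

The height of that point is the barrier of the step, and the calculation gives a 25.6 kcal/mol barrier in electronic energy above the minimum at the reactant end of the path at B3LYP-D3(BJ)/def2-SVP in the gas phase. A single-point energy on the same geometries yields a 33.5 kcal/mol barrier in electronic energy above the minimum at the reactant end of the path at ωB97M-V/def2-TZVP//B3LYP-D3(BJ)/def2-SVP in the gas phase.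

Past the top, keep watching the same two distances. What remains between O5 and C9, and how much of a bond is there between C7 and C8, on the product side of the path? There, 73% into the stretch of the path in which the bonds change, the electronic energy at B3LYP-D3(BJ)/def2-SVP in the gas phase stands at 17.5 kcal/mol above the minimum at the reactant end of the path; C7-C8 is 2.09 Å long (bond order 0.57), O5-C9 is 2.51 Å long (0.06).

That leaves the question of sequence for the two sigma bonds, and the computed answer is that along the path O5-C9 changes before C7-C8.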